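`COc1cccc([C@H:4]2O[CH2:7][CH:9]=[CH:3]2)c1`

C4 is the busy end: it carries H4, a benzene ring with a methoxy group meta to the point of attachment, and the ring oxygen, and it is joined to C3. C7, at the other end, carries H7, a second, unnamed hydrogen and the same ring oxygen, and it is joined to C9. C3 and C9 are the alkene pair between those two carbons, each with one hydrogen and no other substituent. So the aryl group is the one substituent on the ring, and it stands on C4. The whole step as drawn: `COc1cccc([C@H:4]2O[CH2:7][CH:9]=[CH:3]2)c1>>COc1cccc(-[c:4]2o[cH:7][cH:9][cH:3]2)c1.[H][H]`. The step drawn here, read from left to right, is a loss of dihydrogen from a five-membered ring (a 1,4-elimination across the ring).

Reading the two sides: the reactant is a dihydrofuran, its ring made of C4, C3, C9, C7 and the oxygen, five atoms. The products are a furan with the same aryl group on C4, plus dihydrogen.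

Now the bond list, worked through by hand. H4-C4 breaks and C7-H7 breaks. Those two hydrogens leave as one molecule, so H4-H7 forms, and that is the one new bond of the step. Inside the ring, C4-C3 rises to a double bond, C9-C7 rises to a double bond, and C3-C9 drops to a single bond. So the reactant's one double bond, drawn between C3 and C9, gives way to the furan's two, one on each side of that central bond.

Worth keeping straight what stays put. The ring oxygen keeps its bonds to C4 and C7, and it is the single atom separating the two carbons that give up hydrogen. The unnamed hydrogens on C3, C9 and C7 remain in place. The bond from C4 to the benzene ring remains too, and the methoxy group stands on that benzene ring, away from every bond on the list.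

C4 is a stereocentre as drawn, with four different groups around it. In the furan it has three neighbours and no hydrogen, so the stereocentre is gone. C7 goes from a methylene carbon to a ring carbon with one hydrogen.

Energies are electronic, at B3LYP-D3(BJ)/def2-SVP in the gas phase, counted from the minimum at the reactant end of the path; how far a bond has come means the share made of its change in Wiberg bond order between the path's two ends. 48.1 kcal/mol is the barrier, +6.0 kcal/mol the reaction energy. At the saddle point H4-H7 measures 1.07 Å (bond order 0.40), H4-C4 measures 1.52 Å (bond order 0.45) and C7-H7 measures 1.46 Å (bond order 0.49). The 128 steps of its class, computed alike, have a median of 47% for how far the three forming and breaking bonds have come at the saddle point, and eight of ten lie between 45% and 55%; here it is 46% on the mean: this step lies at the lower edge of that span, within a point of its end. These steps split at their median reaction energy, +10.1 kcal/mol: the less uphill half has its saddle points at a median of 45%, the other half at 48%: in this class the bonds have come less far at the saddle points of the less uphill steps; this step is of the less uphill half. Three classes, computed alike and ordered by their median reaction energies, each with that median and, behind it, the median of how far the bonds have come at its saddle points: a 1,3-dipolar cycloaddition of an azomethine imine to an alkene, 120 steps: -37.5 kcal/mol, 31%; a hetero-Diels-Alder reaction of a heterodiene with an alkene, 165 steps: -29.0 kcal/mol, 35%; this step's class, 128 steps: +10.1 kcal/mol, 47%. Eight of ten or more of the steps of this step's class keep within 8 points of its median; allow for as much on a next step of the class; less far the less uphill that next step is.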